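In `CC(C)[C:7]#[CH:6].C[B:9](Cl)[Cl:4]>>CC(C)/[C:7](=[CH:6]/[B:9](C)Cl)[Cl:4]`, the terminal alkyne carbon C6 bears a hydrogen, and its neighbour C7 bears an isopropyl group. C6 and C7 are joined by a triple bond. The boron atom B9 of the second molecule carries a methyl group and two chlorine atoms, of which Cl4 is the labelled one. The step drawn here, read from left to right, is a haloboration of an alkyne, boron and the halogen adding to one side over four centres. Two bonds form and one breaks. The new bond C6-B9 joins boron to the terminal carbon. B9-Cl4 breaks, and the new bond C7-Cl4 places that chlorine on the inner carbon. C6-C7 is a double bond in the product, where C6 bears hydrogen and boron, and C7 bears chlorine and the isopropyl group. Boron and Cl4 stand on the same side of that double bond, and B9 bears the methyl group and one chlorine. In this class two molecules meet at the saddle point; its barriers here are measured from the separated molecules, at B3LYP-D3(BJ)/def2-SVP, on that level's own geometries and harmonic frequencies, each gas ideal at 1 atm, 298.15 K. The Gibbs free energy of activation is the electronic barrier plus the changes in zero-point energy and thermal enthalpy, plus the entropy term, which is minus the temperature times the change in entropy. This step has an electronic barrier of 8.7 kcal/mol; in free energy it stands at 22.6 kcal/mol: a correction of +13.9 kcal/mol. By itself the entropy term is +13.6 kcal/mol: two molecules that moved freely are one unit at the saddle point, and that motion is now vibration. Among 59 steps of this class the correction runs from +10.4 kcal/mol to +13.9 kcal/mol in four cases of five, with +12.3 kcal/mol as its median; the step told here lies at the upper end of that range. With 12.3 kcal/mol added, the electronic barrier met the barrier in free energy within 1.9 kcal/mol in at least four of five counted steps; the same serves for a further step of the class. Tried on this step: 8.7 kcal/mol and 12.3 kcal/mol add up to 21.0 kcal/mol; the calculation gives 22.6 kcal/mol: 1.6 kcal/mol off, inside the margin.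

How often such an estimate holds was counted on some computed cases of the class; for further cases it may hold less often.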